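Start with what does not change: every bond in these molecules is present before and after the step, and the end form is drawn exactly as the start form. Only the shape moves, and that is what I want you to look at.

The first is `[c:6]1([cH:9]cc[cH:10][c:8]1-[c:3]1[cH:2]cc(Cl)c[c:5]1[O:1]Cc1ccccc1)-[c:11]1[cH:12]ccc(C(O)=O)c1`, molecule A, a run of three benzene rings with a carboxylic acid on one end ring and, on the other, a chlorine and a benzyl ether. The second is `[c:21]1(ccc(S(=O)(N)=O)cc1)-[n:20]1nc(C(F)(F)F)[cH:17][c:14]1-[c:13]1[c:18](cc(F)c[cH:15]1)[O:19]C(=O)C`, molecule B, where a benzene ring with an acetate ester and a fluorine is joined at C13 to C14 of a pyrazole that also carries a trifluoromethyl group and a benzene ring with a sulfonamide. In each the step is the passage of two linked aromatic rings through one plane. Alike at the moving part: in both, one side of the axis is a benzene ring with an oxygen on a carbon beside the axis and a halogen straight across from the axis. Different at the moving part: the other side is a benzene ring in molecule A and a pyrazole in molecule B, and the oxygen belongs to an ether in molecule A and to an ester in molecule B. The origin of both geometries and energies is a neural network potential named OrbMol v2.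

Read each axis by going round its edges and asking what sits there. Next to the axis of molecule A, C6 bears an aryl ring, C10 bears a hydrogen, C5 bears an ether oxygen and C2 bears a hydrogen. At the transition state C6 of molecule A faces C2 and C10 faces C5. With those neighbours in place, follow the angle. The twist about C8-C3 of molecule A goes from about 60° in the first minimum to 1° in the transition state and to about 65° in the second minimum. The torsion C6-C8-C3-C5 of molecule A is -178° at the saddle point. The distances at the top put a number on each edge. On the edge where C6 of molecule A faces C2, the closest contact at the transition state is C11···H2 at 2.10 Å. Where C10 of molecule A passes C5, the nearest approach is H10···O1 at 1.94 Å. At the transition state C8-C3 of molecule A comes to 1.51 Å; it is 1.49 Å in the first minimum and 1.49 Å in the second minimum. The ring bearing the acid hangs from C6 and travels with the axis. C11-C6 of molecule A turns as well on the way. That is the geometry, and next comes the cost. Values are gas-phase electronic energy, counted from the starting form. Crossing the top takes a 15.6 kcal/mol barrier for molecule A. A single starting conformer stands behind each barrier. The end of molecule A lies 1.5 kcal/mol above the start. That leaves a barrier of 14.1 kcal/mol for the way back of molecule A. The potential imitates ωB97M-V with def2-TZVPD.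

Now take the same walk round the other axis. Next to the axis of molecule B, N20 bears an aryl ring, C17 bears a hydrogen, C18 bears an ester oxygen and C15 bears a hydrogen. At the saddle point C18 of molecule B faces C17 and C15 faces N20. The twist of one ring against the other of molecule B goes from about 50° in the first minimum to 1° at the saddle point and to about 75° in the second minimum. Where C18 of molecule B passes C17, O19···H17 closes to 2.24 Å at the transition state. Here the oxygen carries an acetyl group, and the pyrazole nitrogen carries the sulfonamide ring, and both of these take part. The group joined through O19-C18 of molecule B turns as well. A turn about N20-C21 of molecule B comes with the motion. The energy profile has a climb of 10.1 kcal/mol to the saddle point for molecule B. A single way over the top was located per molecule, and others may exist. The step of molecule B ends 2.2 kcal/mol above its start. Molecule B passes over a barrier 5.5 kcal/mol lower than that of molecule A. Keep the drawings beside those figures: the partner ring, the oxygen group and the groups further out all change from molecule A to molecule B. These are different molecules, so a gap in barrier need not come from the axis alone.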